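A: Start with `C=C(C)[C:6](O)([C-:9]=[NH2+:1])[CH2:3]O`. C6 is a quaternary carbon: it bears a hydroxyl group, an isopropenyl group, the hydroxymethyl carbon C3, and C9. C9 carries a formal negative charge and is drawn with a double bond to N1, which carries the positive charge.

B: And the product?

A: `C=C(C)/[C:6](O)=[C:9](\[NH2:1])[CH2:3]O`. The hydroxymethyl group has moved to the neighbouring carbon. C3-C6 breaks and C3-C9 forms. As drawn, C6-C9 rises to a double bond, and C9-N1 drops to a single bond, which leaves a neutral amino group.

B: Then C3, C6 and C9 are the reacting atoms, a ring of three atoms at the transition state. How high is the barrier for such a shift?

A: The convention comes ahead of any energy: unless something else is named, an energy here is a free energy (low modes after Grimme, 1 M) at ωB97M-V/def2-TZVP on geometries from B3LYP-D3(BJ)/def2-SVP in the gas phase, and a barrier is counted from the minimum at the reactant end of the path. The computed path has a barrier in free energy (low modes after Grimme, 1 M) above the minimum at the reactant end of the path at ωB97M-V/def2-TZVP//B3LYP-D3(BJ)/def2-SVP in the gas phase that comes to 31.3 kcal/mol.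

B: What does that come to in time?

A: Two quantities translate it. The rate constant is what transition state theory gives for a free-energy barrier at one temperature, for the gas phase. The half-life is the time after which half of the starting molecules are left at that rate constant.

B: The numbers, then.

A: Transition state theory returns an Eyring rate constant of 2.7 x 10^-7 s-1 at 353 K (80 °C), from the free energy (low modes after Grimme, 1 M) barrier carried to that temperature. This rate constant yields a half-life of 30.1 d at 353 K (80 °C), from the free energy (low modes after Grimme, 1 M) barrier carried to that temperature. Such a time is measured in weeks.

B: How firmly do these figures stand?

A: None of these times is sharper than the barrier behind it, and a barrier at this level may be off by 3 to 5 kcal/mol, which at room temperature is a factor of about 160 to 4,600 in rate.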